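`C[Se@:5](=[O:2])[C@:9]1(c2cccnc2)CC[CH2:4]1`

Look at five atoms with me: Se5, O2, H4, C4 and C9. At the transition state they form a ring of five atoms, and you can walk around that ring as you read the structures. Here is the step as drawn: `C[Se@:5](=[O:2])[C@:9]1(c2cccnc2)CC[CH2:4]1>>C[Se:5][OH:2].c1cncc([C:9]2=[CH:4]CC2)c1`. What do you see on the left of the arrow? H4 is bonded to C4, C9 is bonded to Se5, and O2 is drawn double to Se5. What changes on the way across? H4-O2 forms, H4-C4 breaks and C9-Se5 breaks. C4-C9 rises to a double bond, and Se5-O2 drops to a single bond. One molecule goes in and two come out: the selenium keeps its methyl group in `C[Se]O`, and the pyridine ring stays on C9 in `C1=C(c2cccnc2)CC1`.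

As drawn, from left to right, this step is a selenoxide syn elimination.

Now for the questions of today. How high is the barrier? From which point do you count it? And how far does the number move when the method or the surroundings change?

For a start, here the level is ωB97M-V/def2-TZVP//B3LYP-D3(BJ)/def2-SVP in the gas phase, energies are told in electronic energy and a barrier is measured from the reactant at its lowest located minimum, save where something else is named. The climb to the saddle point comes out as a 27.0 kcal/mol barrier above the reactant at its lowest located minimum, in electronic energy at ωB97M-V/def2-TZVP//B3LYP-D3(BJ)/def2-SVP in the gas phase.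

Where does the count begin? You have one molecule here, `C[Se@](=O)C1(c2cccnc2)CCC1`, and the reactant end of the path is a starting point of its own. Count from that minimum, and you have a 27.0 kcal/mol barrier above the minimum at the reactant end of the path, in electronic energy at ωB97M-V/def2-TZVP//B3LYP-D3(BJ)/def2-SVP in the gas phase.

Next, the method. What happens when the structures stay as they are and only the energy calculation changes? With the saddle point and the minima on both sides kept as optimised at B3LYP-D3(BJ)/def2-SVP, the barrier in electronic energy above the reactant at its lowest located minimum in the gas phase comes to 17.2 kcal/mol at B3LYP-D3(BJ)/def2-SVP, 19.5 kcal/mol at B3LYP-D3(BJ)/6-31G(d), 24.5 kcal/mol at M06-2X/6-31G(d), 26.7 kcal/mol at ωB97X-D/def2-TZVP and 27.0 kcal/mol at ωB97M-V/def2-TZVP.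

How far does each one lie from the level of the geometry? Take them one at a time. With B3LYP-D3(BJ)/def2-SVP as the reference, B3LYP-D3(BJ)/6-31G(d)//B3LYP-D3(BJ)/def2-SVP gives a barrier, counted from the reactant at its lowest located minimum, that is 2.3 kcal/mol higher, in electronic energy in the gas phase. Next, with B3LYP-D3(BJ)/def2-SVP as the reference, M06-2X/6-31G(d)//B3LYP-D3(BJ)/def2-SVP gives a barrier, counted from the reactant at its lowest located minimum, that is 7.3 kcal/mol higher, in electronic energy in the gas phase. And for the third, with B3LYP-D3(BJ)/def2-SVP as the reference, ωB97X-D/def2-TZVP//B3LYP-D3(BJ)/def2-SVP gives a barrier, counted from the reactant at its lowest located minimum, that is 9.5 kcal/mol higher, in electronic energy in the gas phase.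

What about the surroundings of the molecule? Here you have two continuum models in each of two media. For the first medium, at B3LYP-D3(BJ)/def2-SVP, in electronic energy, a conductor-like polarizable continuum model of toluene in place of the gas phase raises the barrier, counted from the reactant at its lowest located minimum, by 1.3 kcal/mol. With the second model, at B3LYP-D3(BJ)/def2-SVP, in electronic energy, the SMD (solvation model based on density) continuum model of toluene in place of the gas phase moves the barrier, counted from the reactant at its lowest located minimum, by 0.8 kcal/mol: the two values count as about the same. Turn to the other medium. There, at B3LYP-D3(BJ)/def2-SVP, in electronic energy, a conductor-like polarizable continuum model of acetonitrile in place of the gas phase raises the barrier, counted from the reactant at its lowest located minimum, by 2.3 kcal/mol. With the second model, at B3LYP-D3(BJ)/def2-SVP, in electronic energy, the SMD (solvation model based on density) continuum model of acetonitrile in place of the gas phase raises the barrier, counted from the reactant at its lowest located minimum, by 2.0 kcal/mol.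

And where does the step lead?

The step has a reaction energy of -2.5 kcal/mol between the minima at the two ends of the path, in electronic energy at ωB97M-V/def2-TZVP//B3LYP-D3(BJ)/def2-SVP in the gas phase.

The same step has a reaction energy of -5.1 kcal/mol between the minima at the two ends of the path, in electronic energy at B3LYP-D3(BJ)/def2-SVP in the gas phase.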